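What sits on and next to the reacting atoms in `CCC[S@:7](=O)[O:3][C:8](C)(C)[C:2]#[CH:1]>>CCC[S:7](=O)([CH:1]=[C:2]=[C:8](C)C)=[O:3]`? As drawn, from left to right, this step is a [2,3] rearrangement of a propargyl sulfinate to an allenyl sulfone.

In the reactant, C8 bears two methyl groups, O3 and C2. C2 and C1 are the two carbons of a terminal alkyne, and C1 bears its one hydrogen. S7 bears a propyl group, an oxygen drawn with a double bond, and O3, which links it to C8. S7 is drawn as a stereocentre.

Which bonds are made and broken? C1-S7 forms, joining the alkyne end to sulfur, and C8-O3 breaks, which leaves O3 bonded to S7 alone. At the saddle point the reacting atoms C1, C2, C8, O3 and S7 form a ring of five atoms.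

What is new in the product? O3-S7 rises to a double bond, and S7 now bears two doubly bonded oxygens, C1 and the propyl group. C2-C8 rises to a double bond, and C1-C2, triple in the reactant, is now a double bond: C1, C2 and C8 form an allene, with a hydrogen on C1 and the two methyl groups on C8.

Electronic energies in the gas phase, barriers from the reactant at its lowest located minimum; both levels on geometries from B3LYP-D3(BJ)/def2-SVP. Between M06-2X/def2-TZVP and ωB97M-V/def2-TZVP this step's barrier moves by -1.6 kcal/mol: from 32.5 kcal/mol to 30.9 kcal/mol. The moves of 85 steps computed alike in its class have the median -2.7 kcal/mol; eight of ten of those steps lie between -3.8 kcal/mol and -1.9 kcal/mol: this step lies over the upper end of that span. Take the barrier at M06-2X/def2-TZVP of a next step computed alike and add the median of its class; the barrier at ωB97M-V/def2-TZVP should lie within 1.1 kcal/mol of that: for eight of ten or more of the counted steps the allowance was enough. Left as they are, this step's two barriers are 1.6 kcal/mol apart; the median puts the sum at 29.8 kcal/mol, a distance of 1.1 kcal/mol: within the allowance; the allowance is the greater distance from the median to an end of the span, so a step past the end nearer the median may still lie within it. None of the 85 steps counted is this step.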